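`F[C:5]1=[CH:3][CH:8]=[CH:4][C@H:1]1[SiH3:7]>>F[C@:5]1([SiH3:7])[CH:3]=[CH:8][CH:4]=[CH:1]1`

`FC(F)(F)[C:5]1=[CH:3][CH:8]=[CH:4][C@H:1]1[SiH3:7]>>FC(F)(F)[C@:5]1([SiH3:7])[CH:3]=[CH:8][CH:4]=[CH:1]1`

The two reactions drawn here belong to one class: read from left to right, each is a [1,5]-sigmatropic shift of a silyl group around a cyclopentadiene ring.

The two structures differ at one position: the fluoro member carries a fluorine atom on C5, and the trifluoromethyl member carries a trifluoromethyl group there, joined through that group's own carbon. The rest of the drawing is common to both. Each reactant is a cyclopentadiene, a five-membered carbon ring running C1, C5, C3, C8, C4 and back to C1. C1 is its saturated ring carbon and bears one hydrogen and the silyl group, attached through Si7; the ring double bonds are C5-C3 and C8-C4. In both reactions Si7-C5 forms and Si7-C1 breaks, so the silyl group passes from C1 to its ring neighbour C5. In the same step C5-C3 and C8-C4 drop to single bonds, and C1-C4 and C3-C8 rise to double bonds. The varied group therefore stands on a reacting atom, the carbon that receives the silicon, and directly next to the carbon that gives it up. Each product is again a cyclopentadiene, and its saturated ring carbon is C5, which bears both the silyl group and the varied group. C1 is left with its one hydrogen.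

A gap is called only where it is larger than 1.0 kcal/mol; electronic energy and the gas phase hold for every barrier here; the zero of both barriers is the reactant at its lowest located minimum; both levels are asked on one set of geometries, optimised at B3LYP-D3(BJ)/def2-SVP. The fluoro member's barrier stands at 19.8 kcal/mol and the trifluoromethyl member's at 15.5 kcal/mol at B3LYP-D3(BJ)/def2-SVP; the gap is 4.3 kcal/mol, and the lower barrier is the trifluoromethyl member's. At B3LYP-D3(BJ)/def2-TZVP the barrier is 19.1 kcal/mol for the fluoro member and 15.5 kcal/mol for the trifluoromethyl member: the trifluoromethyl member has the lower one, by 3.6 kcal/mol. The barriers move by -0.7 kcal/mol for the fluoro member and by 0.0 kcal/mol for the trifluoromethyl member between B3LYP-D3(BJ)/def2-SVP and B3LYP-D3(BJ)/def2-TZVP; the trifluoromethyl member's barrier less the fluoro member's makes a gap of -4.3 kcal/mol before the change and of -3.6 kcal/mol after, a move of 0.7 kcal/mol. Among 132 counted pairs that 107 reactions of the class form, a single barrier moves by a median of 0.4 kcal/mol, the gap of a pair by a median of 0.3 kcal/mol, signs left aside; eight of ten gaps keep within 0.6 kcal/mol; of the 98 pairs whose gap is called at B3LYP-D3(BJ)/def2-SVP, the order is kept at B3LYP-D3(BJ)/def2-TZVP by 93, turned round by none and too close to call for 5; this pair is one of those counted. Should a further pair of this class come up, the gap at B3LYP-D3(BJ)/def2-SVP stands for the gap at B3LYP-D3(BJ)/def2-TZVP, give or take 0.6 kcal/mol in eight cases of ten; against a gap's 0.3 kcal/mol, a barrier's own median move is 0.4 kcal/mol: more, but not twice as much; what is counted is how the change of level carries through a pair, not the error of either level. Worked on this pair: a move of 0.7 kcal/mol, beyond the 0.6 kcal/mol that eight of ten keep; the pair's order holds: the trifluoromethyl member has the lower barrier at B3LYP-D3(BJ)/def2-SVP and at B3LYP-D3(BJ)/def2-TZVP.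

How often such an estimate holds was counted on some computed cases of the class; for further cases it may hold less often.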